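`Cc1c[cH:4][cH:6][cH:11][c:10]1[O:5][CH2:3][CH:9]=[CH2:2]`

Look at C11-C2 and O5-C3, the bonds to be made and broken in `Cc1c[cH:4][cH:6][cH:11][c:10]1[O:5][CH2:3][CH:9]=[CH2:2]>>CC1=C[CH:4]=[CH:6][C@H:11]([CH2:2][CH:9]=[CH2:3])[C:10]1=[O:5]`. As drawn, from left to right, this step is a Claisen-type [3,3]-sigmatropic rearrangement of an allyl vinyl or allyl aryl ether, sulfide or amine. What do you have on the left? You have `[CH2:2]=[CH:9][CH2:3][O:5][c:10]1[cH:11][cH:6][cH:4]cc1C`, a benzene ring with a methyl group on one carbon and, on the neighbouring ring carbon, C10, an oxygen, O5, that carries an allyl chain. In that chain C3 is the methylene end on oxygen, C9 is the middle carbon with one hydrogen, and C2 is the methylene end of the double bond C9-C2. On the other side of C10 stands C11, a ring carbon with one hydrogen. And on the right? You have `[CH2:3]=[CH:9][CH2:2][C@H:11]1[CH:6]=[CH:4]C=C(C)[C:10]1=[O:5]`, a cyclohexadienone, in which C10 is a ketone carbon flanked by the methyl-bearing carbon and by C11. C11 carries one hydrogen and the allyl chain, and it is drawn with a defined configuration. What is new? C11-C2 forms and O5-C3 breaks, which leaves C3 as the free methylene end of the chain. C10-O5 rises to a double bond. C9-C2 drops to a single bond, and C3-C9 rises to a double bond. In the ring, C11-C10 and C11-C6 each drop to a single bond, and C6-C4 rises to a double bond. Only the level of the energy changes: the geometries are those of B3LYP-D3(BJ)/def2-SVP; reaction energies are differences between the reactant and the product, each at its lowest located minimum; the comparison is of electronic energies in the gas phase. From M06-2X/def2-TZVP to ωB97M-V/def2-TZVP this step's reaction energy goes from 11.4 kcal/mol to 8.3 kcal/mol; the shift is -3.1 kcal/mol. For this class (2,197 counted steps), shifts run from -3.4 kcal/mol to -1.4 kcal/mol in eight cases of ten, with a median of -2.6 kcal/mol; this step, one of those counted, lies inside that span. With a further step of this class in hand, the class's rule gives its reaction energy at ωB97M-V/def2-TZVP as the one at M06-2X/def2-TZVP less 2.6 kcal/mol, give or take 1.2 kcal/mol, as far as that span reaches from the median; that margin is on the change of level alone. Worked on this step, 11.4 kcal/mol less 2.6 kcal/mol makes 8.8 kcal/mol, against 8.3 kcal/mol at ωB97M-V/def2-TZVP; 0.5 kcal/mol apart, inside the margin.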